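`CS[CH:8]=[C:3]=O.CO[C:1](OC)=[CH2:7]`

Bonds to be made and bonds to be given up, C8-C7, C3-C1, C8-C3 and C1-C7: which is which in `CS[CH:8]=[C:3]=O.CO[C:1](OC)=[CH2:7]>>CO[C:1]1(OC)[C:3](=O)[C@H:8](SC)[CH2:7]1`? As drawn, from left to right, this step is a [2+2] cycloaddition of a ketene with an alkene to a cyclobutanone. Start on the left. What is the molecule with the sulfur? It is the ketene: C8 carries one hydrogen and a methylthio group and is double-bonded to C3, and C3 is double-bonded to its oxygen. And the partner? That is the alkene: C1 carries two methoxy groups and is double-bonded to C7, a methylene end. Now look at the right side, where you find one molecule, the cyclobutanone. Each partner gives two carbons to its ring of four. What is new there? C8-C7 forms, and C3-C1 forms. What has become of the two double bonds between carbons? C8-C3 drops to a single bond, and C1-C7 drops to a single bond. Is any bond on your list lost outright? None is. What else do you see at the reacting atoms? C3 is now the ring's carbonyl carbon, flanked by C1 and C8. C8 is a stereocentre, drawn in one configuration.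

The energies are electronic, in the gas phase; one set of geometries, optimised at B3LYP-D3(BJ)/def2-SVP, serves both levels; by reaction energy is meant the difference between the separate, relaxed molecules of the two sides. At M06-2X/def2-TZVP this step's reaction energy is -19.4 kcal/mol; at ωB97M-V/def2-TZVP it is -22.7 kcal/mol; the shift is -3.3 kcal/mol. Over 85 counted steps of this class, the median shift is -2.9 kcal/mol and eight of ten fall between -3.6 kcal/mol and -2.5 kcal/mol; this step, one of those counted, lies inside that span. With a further step of this class in hand, its reaction energy at M06-2X/def2-TZVP less 2.9 kcal/mol stands for the one at ωB97M-V/def2-TZVP, allowing 0.7 kcal/mol (how far that span reaches from its median); what the margin covers is the shift's spread among the counted steps, not the error of either level. For this step the rule yields -19.4 kcal/mol less 2.9 kcal/mol, that is -22.3 kcal/mol; at ωB97M-V/def2-TZVP the calculation gives -22.7 kcal/mol, 0.4 kcal/mol away, inside the margin.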